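`C[CH:2]=[N+:8]=[N-:4].C[C:1]#[C:9]C1CCC1`

I start with the ring of five atoms in which the bonds change: C2, N8, N4, C9 and C1. Here is the step as drawn: `C[CH:2]=[N+:8]=[N-:4].C[C:1]#[C:9]C1CCC1>>C[C@@H:2]1[N:8]=[N:4][C:9](C2CCC2)=[C:1]1C`. The step drawn here, read from left to right, is a 1,3-dipolar cycloaddition of a diazo compound to an alkyne.

I read the left side. The diazo compound has C2 carrying a methyl group and one hydrogen, then N8, then the terminal N4. The alkyne has a methyl group on C1 and a cyclobutyl ring on C9. On the right, C2 is bonded to C1, and N4 is bonded to C9. So two bonds form: C2-C1 and N4-C9. C2-N8 drops to a single bond. C1-C9 is drawn triple on the left and double on the right. The cyclobutyl ring and both methyl groups stand outside the new ring.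

What stays open is the energy. How high is the saddle point on the way to that ring? How much does that height depend on the method? What does a continuum solvent do to it? Where does the step end?

I need a number now, and I fix what it means: the setting, unless another is named: electronic energy, ωB97M-V/def2-TZVP//B3LYP-D3(BJ)/def2-SVP, the gas phase, with a barrier measured from the separated molecules. For the saddle point, the calculation finds a 17.0 kcal/mol barrier at ωB97M-V/def2-TZVP//B3LYP-D3(BJ)/def2-SVP in the gas phase, in electronic energy, above the separated molecules.

Now I hold the geometries still and change only the method. With the saddle point and the minima on both sides kept as optimised at B3LYP-D3(BJ)/def2-SVP, the barrier in electronic energy above the separated molecules in the gas phase comes to 13.9 kcal/mol at B3LYP-D3(BJ)/def2-SVP, 18.9 kcal/mol at M06-2X/def2-TZVP, 15.1 kcal/mol at PBE0-D3(BJ)/def2-TZVP, 19.1 kcal/mol at ωB97X-D/def2-TZVP and 17.0 kcal/mol at ωB97M-V/def2-TZVP.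

I take the geometry's own level as my reference and go through the shifts one at a time. To begin, from B3LYP-D3(BJ)/def2-SVP to M06-2X/def2-TZVP//B3LYP-D3(BJ)/def2-SVP the barrier, counted from the separated molecules, rises by 5.0 kcal/mol; both barriers are in electronic energy in the gas phase. Next, from B3LYP-D3(BJ)/def2-SVP to PBE0-D3(BJ)/def2-TZVP//B3LYP-D3(BJ)/def2-SVP the barrier, counted from the separated molecules, rises by 1.2 kcal/mol; both barriers are in electronic energy in the gas phase. Then, from B3LYP-D3(BJ)/def2-SVP to ωB97X-D/def2-TZVP//B3LYP-D3(BJ)/def2-SVP the barrier, counted from the separated molecules, rises by 5.2 kcal/mol; both barriers are in electronic energy in the gas phase.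

The medium comes last. I have two solvents, each with two continuum models. For the first solvent, at B3LYP-D3(BJ)/def2-SVP, in electronic energy, a conductor-like polarizable continuum model of acetonitrile in place of the gas phase raises the barrier, counted from the separated molecules, by 1.3 kcal/mol. Now the same solvent with its other model: at B3LYP-D3(BJ)/def2-SVP, in electronic energy, the SMD (solvation model based on density) continuum model of acetonitrile in place of the gas phase raises the barrier, counted from the separated molecules, by 1.1 kcal/mol. I turn to the second solvent. Here, at B3LYP-D3(BJ)/def2-SVP, in electronic energy, a conductor-like polarizable continuum model of toluene in place of the gas phase moves the barrier, counted from the separated molecules, by 0.8 kcal/mol: the two values count as about the same. With its other model, at B3LYP-D3(BJ)/def2-SVP, in electronic energy, the SMD (solvation model based on density) continuum model of toluene in place of the gas phase moves the barrier, counted from the separated molecules, by 1.0 kcal/mol: the two values count as about the same.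

The ring is closed, and I ask where the step lands. The step ends with a reaction energy of -48.5 kcal/mol at B3LYP-D3(BJ)/def2-SVP in the gas phase, in electronic energy, between the minima at the two ends of the path. I also get a reaction energy of -53.4 kcal/mol at ωB97M-V/def2-TZVP//B3LYP-D3(BJ)/def2-SVP in the gas phase, in electronic energy, between the minima at the two ends of the path.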